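Let us put both partners on the board, `N[CH:8]=[O:3]` and `C=[C:4](N)[NH2:2]`, and look at what sits around the reacting atoms. In the formamide, C8 carries one hydrogen, an amino group and the doubly bonded O3. In the other partner, C4 is the substituted end of a carbon-carbon double bond; it carries two amino groups, and one of them is N2. The product is `C=[C:4](N)[O:3][CH:8](N)[NH2:2]`. Reading across, C8-N2 forms, C4-O3 forms, and C4-N2 breaks. As drawn, C8-O3 drops to a single bond. The four atoms C8, O3, C4 and N2 make up the ring of four atoms at the transition state. No hydrogen changes its place between the drawings.

What would one say from the drawings alone? The forecaster reasoned that an uncatalysed exchange between two neutral partners through four centres should be costly, and it expected the amino group that stays on C4 to ease the cost somewhat. It pictured N2 closing on C8 and O3 closing on C4 until all four atoms would be bonded. Only afterwards, the forecaster thought, would the link between C4 and N2 stretch and let go. The new bond from oxygen to C4 was therefore expected to change before the old bond from C4 to nitrogen. The forecaster concluded that the saddle point would sit on that release and so should come late. It also expected an addition phase followed by an elimination phase, a path in two stages over one saddle.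

Now we walk the computed path, and two conventions go on the board. On energies, energies are given in electronic energy at B3LYP-D3(BJ)/def2-SVP in the gas phase, unless something else is named, and a barrier is counted from the complex of the two partners. On bonding, bond orders are Wiberg bond orders in the IAO basis.

We stop where the ring is closing and look at all three bonds side by side: 51% into the stretch of the path in which the bonds change, the electronic energy at B3LYP-D3(BJ)/def2-SVP in the gas phase stands at 62.7 kcal/mol above the complex of the two partners; C8-N2 is 1.58 Å long (bond order 0.75), C4-O3 is 1.95 Å long (0.24), C4-N2 is 1.55 Å long (0.84).

Where is the top? The calculation places it so that the transition state lies at 69% of the stretch of the path in which the bonds change. The climb comes out as a barrier of 71.3 kcal/mol in electronic energy above the complex of the two partners at B3LYP-D3(BJ)/def2-SVP in the gas phase. On the same geometries, the second functional yields a barrier of 67.3 kcal/mol in electronic energy above the complex of the two partners at ωB97M-V/def2-TZVP//B3LYP-D3(BJ)/def2-SVP in the gas phase. As to the height, the blind forecast of 40.0 kcal/mol for the barrier in electronic energy above the complex of the two partners at B3LYP-D3(BJ)/def2-SVP in the gas phase came out 31.3 kcal/mol too low.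

The blind forecast that the transition state would be late holds: judged by how far the bond changes have come, the transition state is late.

Next we step just past the top and look again at the bond to oxygen and the bond to the leaving nitrogen: 75% into the stretch of the path in which the bonds change, the electronic energy at B3LYP-D3(BJ)/def2-SVP in the gas phase stands at 69.9 kcal/mol above the complex of the two partners; C8-N2 is 1.48 Å long (bond order 0.93), C4-O3 is 1.66 Å long (0.65), C4-N2 is 1.81 Å long (0.48).

Which bond sets the pace? In the calculation, along the path C4-O3 lags behind C8-N2. For the old bond the finding is alike: along the path C4-N2 lags behind C8-N2.

That leaves the pair at C4. Regarding their sequence, the blind forecast that C4-O3 would change before C4-N2 along the path stays open: the calculation does not settle it.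

And for the shape of the whole path, the forecast that the path would run in two stages does not hold: the path has a single stage.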